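Start at the reactant end of the path, with every bond still as drawn: `O=[C:11]1[O:9][C@H:10]2[CH:3]=[CH:7][C@:8]1(Cl)[C:1](c1cccs1)=[CH:2]2>>O=[C:11]=[O:9].Cl[c:8]1[cH:7][cH:3][cH:10][cH:2][c:1]1-c1cccs1`.

The step drawn here, read from left to right, is a retro-Diels-Alder loss of carbon dioxide from the bicyclic adduct of a 2-pyrone and an alkyne.

What is the molecule at this end? It is bicyclic, with two bridgehead carbons, C8 and C10, joined by three bridges of two atoms each. One bridge is the ester unit: C11, which carries the carbonyl oxygen, and the ring oxygen O9, with C11 bound to C8 and O9 bound to C10. A further bridge is the double bond C7-C3, with C7 on C8 and C3 on C10. The remaining bridge is the double bond C1-C2, with C1 on C8 and C2 on C10.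

What sits on these atoms? C8 carries chlorine, so this bridgehead has no hydrogen. C10 carries one hydrogen. C1, the neighbour of C8, carries a thiophene ring, bound through the ring carbon beside its sulfur. The chlorine and the thiophene ring therefore stand on adjacent carbons. C2, C3 and C7 carry one hydrogen each. C11 carries nothing beyond its carbonyl oxygen and its two ring bonds.

Which bonds break? Two bonds break, C8-C11 and C10-O9, one at each bridgehead. Both hold the ester bridge to the rest of the molecule. No new bond between separate atoms is drawn in this step. With both of these bonds gone, C11 and O9 leave with the carbonyl oxygen as carbon dioxide.

What becomes of the ester bridge itself? O9-C11 rises to a double bond, and C11 then has a double bond to each of its two oxygens.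

What becomes of the carbons that remain? C8, C7, C3, C10, C2 and C1 already stand in one six-membered ring as drawn in the reactant, and in the product this ring is a benzene ring. C8 and C10 each go from four neighbours to three. C8-C7, C8-C1, C3-C10 and C10-C2 gain double-bond character, and the drawn double bonds C7-C3 and C1-C2 become bonds of the benzene ring. The product ring keeps chlorine on C8, the thiophene ring on C1, and one hydrogen on each of C7, C3, C10 and C2.

Energies are electronic, at B3LYP-D3(BJ)/def2-SVP in the gas phase, counted from the minimum at the reactant end of the path; how far a bond has come means the share made of its change in Wiberg bond order between the path's two ends. 12.9 kcal/mol is the barrier, -56.7 kcal/mol the reaction energy. The saddle point has C8-C11 at 1.78 Å (bond order 0.62) and C10-O9 at 1.90 Å (bond order 0.46).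

At the saddle point the two breaking bonds have come 38% of their way on the mean; its class, 372 steps computed alike, has a median of 39%, with eight of ten from 36% to 41%: this step lies inside that span. These steps split at their median reaction energy, -53.4 kcal/mol: the more downhill half has its saddle points at a median of 39%, the other half at 39%: within a point of each other: in this class the two halves do not part; this step is of the more downhill half. Beside two other classes computed alike, from the most downhill on, each with its median reaction energy and the median of how far the bonds have come at its saddle points: this step's own class, 372 steps: -53.4 kcal/mol, 39%; 44 steps of the kind an uncatalysed four-centre hydrosilylation of carbon dioxide: -12.1 kcal/mol, 49%; 276 steps of the kind a retro-hetero-Diels-Alder loss of sulfur dioxide from a sultine to a diene: +7.3 kcal/mol, 55%.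

In 0 of every 100 steps of this step's class the bond that stands in C8-C11's place is further along at the saddle point than the one in C10-O9's, in 83 the other way round; in 17 the two are level or no call can be made; in this step C10-O9 is the further along. In this step's class the bonds have come within 3 points of the class's median in eight of ten or more of the steps: so much to allow for on a next step of the class.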